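In `C[C:8](/C=C\[CH:9]=[CH:7]\O)=[O:6]>>C[C:8]12C=C[CH:9]1[CH:7](O)[O:6]2`, the reacting atoms carry these groups as drawn: a methyl group on the carbonyl carbon C8, a hydroxyl group and one hydrogen on C7, and one hydrogen on C9. A class here gathers steps in which the same bonds change; in this step a carbon-carbon bond forms, a carbon-oxygen bond forms, a carbon-carbon double bond becomes a single bond and a carbon-oxygen double bond becomes a single bond; its fellow members are steps that start from one molecule, from a public data set, recomputed here. In the steps of one class the same bonds change and the same ones share an atom; the members have at most 9 non-hydrogen atoms. The reactant is one open chain, a methyl ketone in which C8 and C9 stand cis on the double bond between them. The chain ends in an enol, with C9 and C7 sharing the second double bond. Two bonds form, C8-C9 between the carbonyl carbon and the inner enol carbon, and C7-O6 between the hydroxyl-bearing carbon and the carbonyl oxygen. C7-C9 drops to a single bond, and C8-O6 drops to a single bond. At the saddle point the reacting atoms C7, C9, C8 and O6 form a ring of four atoms. The product is a bicycle of two four-membered rings that share the new C8-C9 bond: one is all carbon with a double bond in it, the other holds O6 and C7. C8 is now a quaternary carbon, C9 a ring-fusion carbon with its hydrogen, and C7 a hemiacetal carbon bonded to O6 and its hydroxyl group. On geometries from B3LYP-D3(BJ)/def2-SVP throughout: electronic energies in the gas phase, with barriers from the minimum at the reactant end of the path. The barrier of this step: 68.2 kcal/mol at B3LYP/def2-SVP; 68.0 kcal/mol at B3LYP-D3(BJ)/def2-SVP; the move, -0.2 kcal/mol. Eight of ten of the 118 steps of its class computed alike show a move between -0.9 kcal/mol and +0.4 kcal/mol, with a median of -0.4 kcal/mol: this step lies inside that span. In the median the class hardly moves, by -0.4 kcal/mol: what matters is the allowance; for a next step of this class computed alike, add the class's median to its barrier at B3LYP/def2-SVP and allow 0.8 kcal/mol either way for the barrier at B3LYP-D3(BJ)/def2-SVP: in the class itself that held for eight of ten or more of the steps. This step's own two misses: 0.2 kcal/mol with nothing added, 0.2 kcal/mol with the median added (67.8 kcal/mol against 68.0 kcal/mol); the second is within the allowance. The 118 steps counted include this step.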